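On the left of `[c:8]1c(N(C[CH:6]=[CH2:5])C(=O)OC(C)(C)C)c(=O)cc(n1CCCCC)-c1ccccc1>>CC(C)(OC(=O)N1c2c(cc(n([c:8]2[C@H:6]([CH2:5])C1)CCCCC)-c1ccccc1)=O)C`, C8 is a ring carbon drawn as a radical centre, with no hydrogen on it. One neighbour of C8 is the ring nitrogen, which bears the pentyl chain; the other is a ring carbon bearing an exocyclic nitrogen. That exocyclic nitrogen carries a tert-butoxycarbonyl group and the allyl chain, whose inner alkene carbon is C6 and whose terminal methylene carbon is C5. C6 bears one hydrogen and is joined through a methylene group to the same nitrogen. In kind, the step is a five-membered ring closure by an aryl radical on an allyl group. The drawn structures show C6-C8 forming as a new bond, and no bond breaking. C5-C6 falls to a single bond, and in the product C5 is a methylene radical attached to C6.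

Two questions concern the transition state. How long is C6-C8 there, and how far has C5-C6 stretched from its drawn double bond? The saddle point shows a C6-C8 distance of 2.29 Å at the saddle point and C5-C6 measuring 1.35 Å at the saddle point. The two sides of the step supply the scale, beginning with C5-C6 at 1.32 Å at the start of the path. Beside it stand C5-C6 measuring 1.48 Å at the product end of the path and C6-C8 measuring 1.53 Å at the path's product end.

How high is the barrier, and where does the step finish in energy? For these questions, numbers mean gas-phase free energy (low modes treated after Grimme, 298 K, 1 atm), measured from the starting minimum. The neural network potential OrbMol v2 produced the structures and energies. The closure of the ring has a barrier of 3.8 kcal/mol. For the step as a whole, the computation returns a reaction energy of -26.9 kcal/mol from the first minimum to the last. The path began from a single starting conformer. The potential was fitted to ωB97M-V in def2-TZVPD.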